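Start with the drawing, and look at it with me: `C[C:9](=[CH2:2])[CH2:7][O:1][S@:4](=O)C1OCCO1>>C[C:9]([CH2:2][S:4](=O)(C1OCCO1)=[O:1])=[CH2:7]`. What sits around the reacting atoms? C9 carries a methyl group and links the two methylene carbons, C2 and C7. C2 is the terminal alkene carbon, C7 holds O1, and O1 is bonded to S4. S4 carries a second oxygen, doubly bonded, and a carbon of a five-membered ring that holds two oxygen atoms. Compare the two sides and you can list the changes: C2-S4 forms and C7-O1 breaks, while C2-C9 drops to a single bond and C9-C7 rises to a double bond. O1-S4 rises to a double bond as well. The step drawn here, read from left to right, is a [2,3] rearrangement of an allyl sulfinate to an allyl sulfone.

So what do you want to know? How long are the two bonds at the transition state, how far has each come, and where does the charge go? Take the geometry now. The reacting atoms form a ring of five atoms at the transition state, and the optimised structure has lengths of 2.54 Å for C2-S4 and 2.12 Å for C7-O1 at the transition state. For comparison, you have C7-O1 measuring 1.43 Å at the reactant end of the path and C2-S4 measuring 1.84 Å at the product end of the path.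

A word on terms: by bond order is meant the Wiberg bond order in the IAO basis, by charge the IAO charge, at B3LYP-D3(BJ)/def2-SVP. Which bond has moved further? C2-S4 has made 29% of its change in bond order at the transition state, and C7-O1 has made 65% of its change in bond order. Along the path C2-S4 lags behind C7-O1. Where does that put the saddle point? On average the two forming and breaking bonds stand at 47% of their change in bond order at the transition state, and this is a central transition state. Is there an intermediate on the way? The path runs in one stage.

And the charge? O1 carries a charge of -0.57 e on O1 at the reactant end of the path and then a charge of -0.76 e on O1 at the transition state. S4 carries a charge of 1.13 e on S4 at the reactant end of the path and then a charge of 1.32 e on S4 at the transition state.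

How high is the climb, and where does the step end? For the energies, here the level is ωB97M-V/def2-TZVP//B3LYP-D3(BJ)/def2-SVP in the gas phase, energies are told in electronic energy with zero-point energy and a barrier is measured from the minimum at the reactant end of the path, save where something else is named. The calculation gives a barrier of 34.8 kcal/mol in electronic energy with zero-point energy above the minimum at the reactant end of the path at ωB97M-V/def2-TZVP//B3LYP-D3(BJ)/def2-SVP in the gas phase. The step ends with a reaction energy that comes to -9.3 kcal/mol in electronic energy with zero-point energy between the minima at the two ends of the path at ωB97M-V/def2-TZVP//B3LYP-D3(BJ)/def2-SVP in the gas phase.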